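Start with what is drawn. The reactant `[H]/N=[C:1](C)\[CH:5]=[CH:4]/[O:3]C` is a short chain. C1 carries a methyl group, is double-bonded to a nitrogen that bears one hydrogen, and is joined by a single bond to C5. C5 and C4 share a double bond, each with one hydrogen. C4 carries O3, and O3 carries a methyl group of its own. The products are `[H]/N=[C:1](/C)[O:3]C`, in which O3 now sits on C1, and `[CH:4]#[CH:5]`, made of C4 and C5 alone.

Reading one side against the other gives the bookkeeping. C1-O3 forms. C1-C5 breaks. C4-O3 breaks. The methoxy group therefore moves from one end of the chain to the other, and the two carbons in between leave as a small molecule of their own. The reacting atoms C1, C5, C4 and O3 form a ring of four atoms at the transition state.

A forecaster who saw only these structures reasoned as follows. The forecaster thought that C1 should pull at a lone pair on O3. It reasoned that this contact could begin while O3 was still bound to C4, so that C1-O3 would change before C4-O3. The forecaster argued that the oxygen would have to bridge two carbons across a small ring, and that two bonds would be given up against one new one, so the climb was expected to be costly. The forecaster pictured a transition state with the new bond partly made and the old carbon-carbon bond stretched, and it should therefore sit centrally on the path. The forecaster expected a single passage with no intermediate on the way.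

Now walk the path from the reactant end. Two conventions are needed for that: barriers are counted from the minimum at the reactant end of the path; unless something else is named they are given in electronic energy, in the gas phase, at B3LYP-D3(BJ)/def2-SVP, and bond orders are Wiberg bond orders in the IAO basis and charges are IAO charges.

The thing to look at near the start is how O3 stands to C1 while both old bonds are in place: at 1% of the stretch of the path in which the bonds change the electronic energy at B3LYP-D3(BJ)/def2-SVP in the gas phase is 24.5 kcal/mol above the minimum at the reactant end of the path, with C1-O3 at 2.35 Å (bond order 0.02), C1-C5 at 1.52 Å (0.97), C4-O3 at 1.37 Å (1.03).

Next, look at the same three bonds at the other end of the stretch, where the two-carbon piece is leaving: at 99% of that stretch the energy is 65.1 kcal/mol, with C1-O3 at 1.38 Å (bond order 0.96), C1-C5 at 2.74 Å (0.01), C4-O3 at 2.11 Å (0.08).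

Where between these two points is the top? In the calculation the transition state lies at 67% of the stretch of the path in which the bonds change. On its position: the blind forecast that the transition state would be central does not hold: judged by how far the bond changes have come, the transition state is late.

How do the three bonds stand to one another at the top? There C1-C5 is further along than C1-O3 at the transition state, and at the transition state, C4-O3 is less advanced than C1-C5. As for the sequence of the two bonds to oxygen, the blind forecast that C1-O3 would change before C4-O3 along the path stays open: the calculation does not settle it. The forecast that the path would run in one stage holds: along the path the bonds change in one stage.

That leaves the height of the climb. The path itself has a barrier in electronic energy above the minimum at the reactant end of the path at B3LYP-D3(BJ)/def2-SVP in the gas phase that comes to 96.5 kcal/mol. A second look at the same geometries yields a barrier in electronic energy above the minimum at the reactant end of the path at ωB97M-V/def2-TZVP//B3LYP-D3(BJ)/def2-SVP in the gas phase that comes to 94.0 kcal/mol. Concerning the height, the blind forecast of 47.0 kcal/mol for the barrier in electronic energy above the minimum at the reactant end of the path at B3LYP-D3(BJ)/def2-SVP in the gas phase lies 49.5 kcal/mol under the calculated value.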